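Look at the reaction as drawn, and at the groups that sit on or next to its reacting atoms: `O=c1o[cH:7][cH:4][cH:5][cH:1]1.C[C:6](C)=[CH:2]C#N>>C[C:6]1(C)[C@H:7]2OC(=O)[C@H:1]([CH:5]=[CH:4]2)[C@@H:2]1C#N`. The step drawn here, read from left to right, is a Diels-Alder reaction of a 2-pyrone with an alkene.

Start with the pyrone, `O=c1o[cH:7][cH:4][cH:5][cH:1]1`. It is a six-membered ring made of one ring oxygen, one carbonyl carbon and four ring carbons, each of those four with one hydrogen. What stands next to the two ends of its diene? C7 is bonded to the ring oxygen, and C1 is bonded to the carbonyl carbon. C4 and C5 lie between them.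

Now the alkene, `C[C:6](C)=[CH:2]C#N`. What does each of its ends carry? C6 carries two methyl groups and no hydrogen. C2 carries one hydrogen and the cyano group.

Which bonds change? Two bonds form. C1-C2 joins the pyrone carbon beside the carbonyl carbon to the alkene carbon with the cyano group. C7-C6 joins the pyrone carbon beside the ring oxygen to the alkene carbon with the two methyl groups. C2-C6, the double bond of the alkene, drops to a single bond. Read the pyrone with its two ring double bonds: C4-C7 drops to a single bond, C1-C5 drops to a single bond, and C5-C4 rises to a double bond.

What is new in the product, `C[C:6]1(C)[C@@H:7]2[CH:4]=[CH:5][C@@H:1](C(=O)O2)[C@@H:2]1C#N`? The two new bonds close a six-membered all-carbon ring through C1, C2, C6, C7, C4 and C5. Three bridges now link C7 and C1: the ring oxygen with the carbonyl carbon, C4 with C5, and C6 with C2.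

Gas phase, electronic energies, barriers from the separated molecules; the geometries come from B3LYP-D3(BJ)/def2-SVP. This step's barrier is 32.5 kcal/mol at B3LYP/def2-SVP and 20.0 kcal/mol at B3LYP-D3(BJ)/def2-SVP: it moves by -12.5 kcal/mol. The 31 steps of its class computed alike show -12.5 kcal/mol in the median for that change, eight of ten between -13.8 kcal/mol and -11.2 kcal/mol: this step lies inside that span. A next step of this class computed alike: its barrier at B3LYP/def2-SVP plus the class's median, give or take 1.3 kcal/mol, is what to expect at B3LYP-D3(BJ)/def2-SVP: it held in eight of ten or more of these steps. For this step too the sum came within the allowance: 20.0 kcal/mol, 0.0 kcal/mol from its barrier at B3LYP-D3(BJ)/def2-SVP.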